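A: Look at what sits on the reacting atoms in `FC(F)(F)[C:9](COC/[CH:5]=[CH:2]/[CH:1]=[CH2:7])=[CH2:6]>>FC(F)(F)[C@:9]12COC[C@H:5]1[CH:2]=[CH:1][CH2:7][CH2:6]2`. C9 bears the trifluoromethyl group and one methylene of a carbon, oxygen, carbon tether, and C6 is a bare methylene end.

B: And the far end of the tether?

A: It sits on C5, which opens the chain C5, C2, C1, C7, with C7 as another methylene end. C7-C6 and C5-C9 form. C1-C2 rises to a double bond, while C7-C1, C2-C5 and C6-C9 each drop to a single bond. The product as drawn has a six-membered carbon ring fused to a five-membered ring holding the oxygen.

A: As drawn, from left to right, this step is an intramolecular Diels-Alder reaction.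

B: What would one guess from the structures alone?

A: The forecaster reasoned that the trifluoromethyl group should lower the alkene's empty orbital and bring the barrier down. It expected the new quaternary centre at C9 to cost something. The open diene should have to adopt the s-cis arrangement at some cost. For the overall energy, the forecaster argued that turning carbon-carbon pi bonds into new sigma bonds should run strongly downhill, and that the quaternary centre should trim the gain.

B: So how high is the barrier?

A: What follows is electronic energy at ωB97M-V/def2-TZVP on geometries from B3LYP-D3(BJ)/def2-SVP in the gas phase, with each barrier counted from the reactant at its lowest located minimum, wherever nothing else is named. The calculation finds a barrier of 25.4 kcal/mol at ωB97M-V/def2-TZVP//B3LYP-D3(BJ)/def2-SVP in the gas phase, in electronic energy, above the reactant at its lowest located minimum. The blind forecast of 24.0 kcal/mol for the barrier in electronic energy above the reactant at its lowest located minimum at ωB97M-V/def2-TZVP//B3LYP-D3(BJ)/def2-SVP in the gas phase was 1.4 kcal/mol too low, which counts as a hit.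

B: And with other kinds of energy?

A: Next comes a barrier of 26.1 kcal/mol at ωB97M-V/def2-TZVP//B3LYP-D3(BJ)/def2-SVP in the gas phase, in electronic energy with zero-point energy, above the reactant at its lowest located minimum. At B3LYP-D3(BJ)/def2-SVP in the gas phase, electronic energy with zero-point energy in place of electronic energy moves the barrier, counted from the reactant at its lowest located minimum, by 0.7 kcal/mol: the two values count as about the same.

B: What exactly is the enthalpy of activation?

A: It is the heat taken up at constant pressure in passing from the reactant to the transition state. Its value here is a barrier of 24.8 kcal/mol at ωB97M-V/def2-TZVP//B3LYP-D3(BJ)/def2-SVP in the gas phase, in enthalpy, above the reactant at its lowest located minimum.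

B: Free energy?

A: The harmonic treatment gives a barrier of 29.1 kcal/mol at ωB97M-V/def2-TZVP//B3LYP-D3(BJ)/def2-SVP in the gas phase, in free energy (harmonic, 1 atm), above the reactant at its lowest located minimum. Treating the low modes differently gives a barrier of 28.0 kcal/mol at ωB97M-V/def2-TZVP//B3LYP-D3(BJ)/def2-SVP in the gas phase, in free energy (low modes after Grimme, 1 atm), above the reactant at its lowest located minimum. The other standard state brings a barrier of 29.1 kcal/mol at ωB97M-V/def2-TZVP//B3LYP-D3(BJ)/def2-SVP in the gas phase, in free energy (harmonic, 1 M), above the reactant at its lowest located minimum, and with the low modes treated that way, a barrier of 28.0 kcal/mol at ωB97M-V/def2-TZVP//B3LYP-D3(BJ)/def2-SVP in the gas phase, in free energy (low modes after Grimme, 1 M), above the reactant at its lowest located minimum.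

B: From where else can the count start?

A: The path has a reactant end of its own, and that count gives a barrier of 21.8 kcal/mol at ωB97M-V/def2-TZVP//B3LYP-D3(BJ)/def2-SVP in the gas phase, in electronic energy, above the minimum at the reactant end of the path.

B: Where does the step lead?

A: The step has a -42.2 kcal/mol reaction energy at B3LYP-D3(BJ)/def2-SVP in the gas phase, in electronic energy, between the minima at the two ends of the path. It also has a -45.8 kcal/mol reaction energy at ωB97M-V/def2-TZVP//B3LYP-D3(BJ)/def2-SVP in the gas phase, in electronic energy, between the minima at the two ends of the path. The calculation adds a -42.0 kcal/mol reaction energy at ωB97M-V/def2-TZVP//B3LYP-D3(BJ)/def2-SVP in the gas phase, in electronic energy, between the reactant and the product, each at its lowest located minimum. The blind forecast of -39.0 kcal/mol for the reaction energy in electronic energy between the reactant and the product, each at its lowest located minimum at ωB97M-V/def2-TZVP//B3LYP-D3(BJ)/def2-SVP in the gas phase was 3.0 kcal/mol too high.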